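In `C/[N:5]=[C:6](\c1ccccc1Cl)[O:2][C:4](C)=O>>C[N:5]([C:6](c1ccccc1Cl)=[O:2])[C:4](C)=O`, one bond has to be made, N5-C4, and one has to be broken, O2-C4. As drawn, from left to right, this step is a Mumm rearrangement. The reactant `C/[N:5]=[C:6](/[O:2][C:4](C)=O)c1ccccc1Cl` is one open-chain molecule in which O2 stands between C6 and C4. C4 is the carbonyl carbon of an acetyl group, and on this side it has no bond to N5. N5 carries a methyl group and a double bond to C6. C6 carries a phenyl ring with chlorine on the ring carbon next to the point of attachment. As drawn, the C6-N5 double bond has a defined geometry: the methyl group on N5 and the chlorophenyl ring on C6 stand on the same side, and O2 stands on the opposite side. N5 and C4 are linked in the reactant through a chain of two atoms, C6 and O2. The product `C[C:4](=O)[N:5](C)[C:6](=[O:2])c1ccccc1Cl` is also one molecule, an imide: N5 carries two carbonyl carbons, C6 and C4, beside its methyl group. The new N5-C4 bond joins the acetyl group to nitrogen, and O2-C4 is lost, leaving O2 attached to C6 alone. C6-O2 rises to a double bond, and C6-N5 drops to a single bond. N5 has no double bond on the product side, so the drawn geometry at C6-N5 has no counterpart there. The level is B3LYP-D3(BJ)/def2-SVP in the gas phase, for geometries and harmonic frequencies too; both reaction energies are differences between the reactant and the product, each at its lowest located minimum, product side less reactant side; the class is one in which one molecule becomes another. The correction of this step is +1.0 kcal/mol: its reaction energy is -18.6 kcal/mol in electronic energy and -17.6 kcal/mol with zero-point energy. Every vibration keeps some energy even at absolute zero, its zero-point energy; no molecule is gained or lost here, so the correction reflects stiffer or softer vibrations, not more or fewer of them. Taking every class together, over 14,077 computed steps in which one molecule becomes another, none larger than 26 non-hydrogen atoms, the corrections centre on a median of 0.0 kcal/mol, with four in five between -0.9 kcal/mol and +1.8 kcal/mol; for a step whose class is not counted, that gives: the electronic reaction energy as it stands, margin 1.8 kcal/mol. In this class by itself 147 steps are counted: a median correction of +0.9 kcal/mol, with four in five from +0.4 kcal/mol to +1.1 kcal/mol; this step's own correction lies inside that range. The class's rule gives a further step's reaction energy with zero-point energy as its electronic reaction energy plus 0.9 kcal/mol, give or take 0.5 kcal/mol, that range's farthest reach from its median; such a margin covers the correction alone and says nothing of how accurate either reaction energy is. This step by the coarser rule: -18.6 kcal/mol unchanged, against -17.6 kcal/mol from the calculation, a gap of 1.0 kcal/mol, inside that rule's margin of 1.8 kcal/mol. The class's rule, worked likewise: -18.6 kcal/mol plus 0.9 kcal/mol gives -17.7 kcal/mol, 0.1 kcal/mol from the computed -17.6 kcal/mol, inside the class's margin of 0.5 kcal/mol; here the class's rule comes nearer.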